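Across `C[C@@H:3]1[C:2](=O)[CH:4]=[C:5]1C1CCCC1>>C/[CH:3]=[C:5](/C1CCCC1)[CH:4]=[C:2]=O`, C2-C3 is the one bond that has to break, and no bond has to be made between atoms that start apart. The reactant is a ketone with its carbonyl carbon in a four-membered all-carbon ring that holds one carbon-carbon double bond. In that ring, C2 carries the carbonyl oxygen and stands between C3 and C4. C3 is a stereogenic carbon with a methyl group and a hydrogen, and its other ring neighbour is C5. C4 bears a single hydrogen and is doubly bonded to C5, and C5 carries a cyclopentyl group. The break at the carbonyl carbon opens the ring to a chain. C4-C5 drops to a single bond. C5-C3 rises to a double bond, drawn with the methyl group on C3 and the cyclopentyl group on C5 on opposite sides, and C3 is no longer stereogenic. C2-C4 rises to a double bond, and C2, doubly bonded to both oxygen and C4, is now the central carbon of a ketene. We have computed 41 reactions of this reaction's class ourselves and counted them into a card (the numbers of one class's reactions, counted together); as drawn, each of them is an electrocyclic ring opening of a cyclobutenone to a vinylketene; they all start from a 4-methylcyclobutenone with a group at position 3; where a reaction has more than one path, the card counts the one that forms the new stereogenic double bond in the (Z) form. The level is ωB97M-V/def2-TZVP//B3LYP-D3(BJ)/def2-SVP in the gas phase, the energies are electronic, and a barrier counts from the minimum at the reactant end of the path. With 27.9 kcal/mol as their median, eight of ten of the card's barriers fall between 27.0 kcal/mol and 31.3 kcal/mol. The card checks itself: one member is left out and estimated by the median of the rest, and so each in turn; the mean miss is 1.0 kcal/mol, and for 83% of the members the estimate comes within two kcal/mol. The other members' median gives this reaction 27.9 kcal/mol. This reaction's barrier from the calculation itself is 32.7 kcal/mol. The range of eight in ten of the card's barriers has this one over its upper end. The estimate stands 4.8 kcal/mol too low, which is larger than the 1.0 kcal/mol that the card errs by on the mean. At the saddle point, C2-C3: between 2.08 Å and 2.12 Å in eight of ten of the card's reactions, 2.09 Å by the card's estimate, 2.11 Å in the calculation.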